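I read the drawings before anything else. The 3,5-difluorophenyl member comes first: `[CH2:6]=[N+:8]=[N-:3].Fc1cc(F)cc([C:7]#[CH:5])c1>>Fc1cc(F)cc([C:7]2=[CH:5][N:3]=[N:8][CH2:6]2)c1`. The oxazol-2-yl member comes second: `[CH2:6]=[N+:8]=[N-:3].c1coc([C:7]#[CH:5])n1>>c1coc([C:7]2=[CH:5][N:3]=[N:8][CH2:6]2)n1`. The molecule `[CH2:6]=[N+:8]=[N-:3]` is the same in both. C6 is its methylene carbon and N3 is its terminal nitrogen. On the alkyne, C5 carries hydrogen and C7 carries the group that varies. Two bonds form: C6-C7 and N3-C5. C6-N8 drops to a single bond, and C5-C7 drops from a triple to a double bond. The new ring has five atoms. C7 gains a bond in the step, so the change stands directly on a reacting atom. In one member, C7 is joined to a benzene ring with two fluorines meta to the alkyne. In the other, C7 is joined to a ring carbon lying between a ring nitrogen and a ring oxygen.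

What would a forecaster make of that? The forecaster reasoned that the barrier would depend mainly on how low the alkyne's empty orbital would sit. It thought that the two fluorines would withdraw mainly inductively. It reasoned that the phenyl ring would be only a modest pi acceptor. The forecaster argued that the oxazole ring nitrogen would pull pi density along the conjugated path from the alkyne. It concluded that this would lower the acceptor orbital more effectively than the two fluorines would. The forecaster expected the oxazol-2-yl member to have the lower barrier, and it guessed a size for the gap between the two.

Unless something else is named, an energy here is an electronic energy at ωB97M-V/def2-TZVP on geometries from B3LYP-D3(BJ)/def2-SVP in the gas phase and a barrier is counted from the separated molecules. On the two barriers: the blind forecast that the oxazol-2-yl member would have the lower barrier holds: the barrier in electronic energy above the separated molecules at ωB97M-V/def2-TZVP//B3LYP-D3(BJ)/def2-SVP in the gas phase for the oxazol-2-yl member, 11.1 kcal/mol, is lower than that for the 3,5-difluorophenyl member, 16.8 kcal/mol. The blind forecast of 2.0 kcal/mol for the gap by which the oxazol-2-yl member would lie below the other, both barriers taken in electronic energy above the separated molecules at ωB97M-V/def2-TZVP//B3LYP-D3(BJ)/def2-SVP in the gas phase, came out 3.7 kcal/mol too small.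

I write the effect of the swap on C7 down once, from one member to the other: the barrier in electronic energy above the separated molecules at ωB97M-V/def2-TZVP//B3LYP-D3(BJ)/def2-SVP in the gas phase of the 3,5-difluorophenyl member lies 5.7 kcal/mol above that of the oxazol-2-yl member.

Now I look inside each transition state. The charges are IAO charges and the bond orders are of Wiberg's kind, in the IAO basis, at B3LYP-D3(BJ)/def2-SVP. I start with C6-C7, the bond that reaches the changed atom, and set N3-C5 beside it. At the transition state of the 3,5-difluorophenyl member, C6-C7 and N3-C5 are about equally far along. How evenly do the two bonds change in each member? The synchronicity at the transition state of the 3,5-difluorophenyl member, 0.92, is larger than that at the transition state of the oxazol-2-yl member, 0.85. I go to the changed atom itself. The charge on C7 at the transition state of the 3,5-difluorophenyl member, -0.06 e, is more positive than that at the transition state of the oxazol-2-yl member, -0.09 e. I check the remaining reacting atoms and the overall progress. The two members are about the same in the mean share of their change in bond order that the two forming bonds have made, the charge on C6, the charge on N3 and the charge on C5, all at the transition state. Where on the path do the saddle points stand? The transition state is early in both members.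

Where does the step end? The reaction energy in electronic energy between the separate, relaxed molecules of the two sides at ωB97M-V/def2-TZVP//B3LYP-D3(BJ)/def2-SVP in the gas phase for the 3,5-difluorophenyl member, -56.7 kcal/mol, is higher than that for the oxazol-2-yl member, -61.7 kcal/mol.

I turn to the barriers once more, on the geometry's own footing. The barrier in electronic energy above the separated molecules at B3LYP-D3(BJ)/def2-SVP in the gas phase for the oxazol-2-yl member, 8.0 kcal/mol, is lower than that for the 3,5-difluorophenyl member, 14.0 kcal/mol.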